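What can be read from the drawing alone, and what has to be computed? Start with the reaction itself: `Cl/[CH:9]=[CH:2]/[CH:6]=[CH2:7].C/[CH:1]=[CH:3]/C=O>>C[C@@H:1]1[C@@H:9](Cl)[CH:2]=[CH:6][CH2:7][C@H:3]1C=O`. A chlorine atom sits on C9, at one end of the four-carbon chain of `[CH2:7]=[CH:6]/[CH:2]=[CH:9]/Cl`, and the other end of that chain, C7, is a methylene end. In `C/[CH:1]=[CH:3]/C=O`, a methyl group sits on C1 and a formyl group sits on C3.

Which bonds must change? C7-C3 forms and C9-C1 forms, and these two new bonds close the six-membered ring of the drawn product `C[C@H:1]1[C@H:3](C=O)[CH2:7][CH:6]=[CH:2][C@@H:9]1Cl`. C6-C2 rises to a double bond. C7-C6 drops to a single bond, C2-C9 drops to a single bond, and C3-C1 drops to a single bond. The step drawn here, read from left to right, is a Diels-Alder reaction.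

The drawing gives no energy, and a barrier belongs to a level of theory. The saddle point and the minima on both sides were optimised at B3LYP-D3(BJ)/def2-SVP. That saddle point is endo, and its reacting atoms form a ring of six atoms. Every other level below is a single point on those structures. How far does the barrier differ from one level to the next? In which direction does each shift go? The setting, unless another is named: electronic energy, B3LYP-D3(BJ)/def2-SVP, the gas phase, with a barrier measured from the separated molecules.

Begin with the two levels that differ from the geometry's own in basis set alone. Going from B3LYP-D3(BJ)/def2-SVP to B3LYP-D3(BJ)/6-31G(d)//B3LYP-D3(BJ)/def2-SVP, in electronic energy in the gas phase, moves the barrier, counted from the separated molecules, by 0.6 kcal/mol: the two values count as about the same. Is that also the case for the second basis set? Going from B3LYP-D3(BJ)/def2-SVP to B3LYP-D3(BJ)/def2-TZVP//B3LYP-D3(BJ)/def2-SVP, in electronic energy in the gas phase, raises the barrier, counted from the separated molecules, by 5.2 kcal/mol.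

Three levels remain, each with another functional name and another basis set. Taking the first of them, going from B3LYP-D3(BJ)/def2-SVP to M06-2X/6-311+G(d,p)//B3LYP-D3(BJ)/def2-SVP, in electronic energy in the gas phase, raises the barrier, counted from the separated molecules, by 3.8 kcal/mol. For the second, going from B3LYP-D3(BJ)/def2-SVP to PBE0-D3(BJ)/def2-TZVP//B3LYP-D3(BJ)/def2-SVP, in electronic energy in the gas phase, raises the barrier, counted from the separated molecules, by 2.5 kcal/mol. And for the third, going from B3LYP-D3(BJ)/def2-SVP to ωB97X-D/def2-TZVP//B3LYP-D3(BJ)/def2-SVP, in electronic energy in the gas phase, raises the barrier, counted from the separated molecules, by 9.4 kcal/mol.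

A shift is a difference, and the barriers themselves are still wanted. What is each value, in the same order of levels? Keeping the structures of the saddle point and of the minima on both sides as B3LYP-D3(BJ)/def2-SVP gave them, the barrier in electronic energy above the separated molecules in the gas phase is 12.4 kcal/mol at B3LYP-D3(BJ)/def2-SVP, 13.0 kcal/mol at B3LYP-D3(BJ)/6-31G(d), 17.6 kcal/mol at B3LYP-D3(BJ)/def2-TZVP, 16.2 kcal/mol at M06-2X/6-311+G(d,p), 14.9 kcal/mol at PBE0-D3(BJ)/def2-TZVP and 21.8 kcal/mol at ωB97X-D/def2-TZVP.

Now the other end of the step: what energy separates the product from the two starting molecules, and does it depend on the level as well? In the calculation, the step has a reaction energy of -40.5 kcal/mol at B3LYP-D3(BJ)/def2-SVP in the gas phase, in electronic energy, between the separate, relaxed molecules of the two sides. Next comes a reaction energy of -40.4 kcal/mol at B3LYP-D3(BJ)/6-31G(d)//B3LYP-D3(BJ)/def2-SVP in the gas phase, in electronic energy, between the separate, relaxed molecules of the two sides. The second basis set gives a reaction energy of -33.1 kcal/mol at B3LYP-D3(BJ)/def2-TZVP//B3LYP-D3(BJ)/def2-SVP in the gas phase, in electronic energy, between the separate, relaxed molecules of the two sides. The three remaining levels begin with a reaction energy of -43.8 kcal/mol at M06-2X/6-311+G(d,p)//B3LYP-D3(BJ)/def2-SVP in the gas phase, in electronic energy, between the separate, relaxed molecules of the two sides. Then comes a reaction energy of -43.8 kcal/mol at PBE0-D3(BJ)/def2-TZVP//B3LYP-D3(BJ)/def2-SVP in the gas phase, in electronic energy, between the separate, relaxed molecules of the two sides. The last value is a reaction energy of -41.0 kcal/mol at ωB97X-D/def2-TZVP//B3LYP-D3(BJ)/def2-SVP in the gas phase, in electronic energy, between the separate, relaxed molecules of the two sides.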